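`C[Si](C)(C)Cc1ccc[n:2][c:9]1[N:6]=[N+:5]=[N-:1]>>C[Si](C)(C)Cc1ccc[n:2]2[c:9]1[n:6][n:5][n:1]2`

`c1coc(-c2ccc[n:2][c:9]2[N:6]=[N+:5]=[N-:1])c1>>c1coc(-c2ccc[n:2]3[n:1][n:5][n:6][c:9]23)c1`

Each of the two reactions drawn here, read from left to right, is an azide-tetrazole ring closure.

The (trimethylsilyl)methyl member and the 2-furyl member share one core: a pyridine ring with an azide group on the carbon next to the ring nitrogen. The ring nitrogen is N2 and that carbon is C9. The azide chain runs from C9 through N6 and N5 to the end nitrogen N1; as drawn, N5 carries a formal positive charge and N1 a formal negative one. In both members N1 bonds to N2: N2-N1 is the one new bond, and no bond breaks as drawn. C9-N6 gains double-bond character.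

The one change between the members is the group on the ring carbon bonded to C9. In the (trimethylsilyl)methyl member that carbon bears a methylene linked to a silicon with three methyl groups. In the 2-furyl member it bears a furan ring, joined through the furan carbon next to the oxygen. This group sits next to C9, on a carbon that gains and loses no bond as drawn.

Each product is a neutral fused system, a five-membered tetrazole ring on a six-membered ring. The two rings share N2 and C9, and the changed group stays on its carbon.

Every barrier below is an electronic energy at B3LYP-D3(BJ)/def2-SVP; gaps of 1.0 kcal/mol or less are left uncalled; for either member a barrier is the height above the reactant at its lowest located minimum; each structure is the one optimised in the gas phase, with the solvent model added by a single-point calculation.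

For the (trimethylsilyl)methyl member the barrier in the gas phase is 20.0 kcal/mol, for the 2-furyl member it is 18.7 kcal/mol; the 2-furyl member's is the lower by 1.3 kcal/mol.

In a conductor-like polarizable continuum model of acetonitrile, the (trimethylsilyl)methyl member has a barrier of 19.6 kcal/mol and the 2-furyl member one of 18.2 kcal/mol, a gap of 1.4 kcal/mol with the 2-furyl member as the lower.

Set against the gas phase, the conductor-like model of acetonitrile moves the (trimethylsilyl)methyl member's barrier by -0.4 kcal/mol and the 2-furyl member's by -0.5 kcal/mol: the gap (the 2-furyl member's barrier less the (trimethylsilyl)methyl member's) goes from -1.3 kcal/mol to -1.4 kcal/mol and so moves by 0.1 kcal/mol.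

Across 442 counted pairs of 386 reactions in this class, 1.0 kcal/mol is the median size of a barrier's move and 0.3 kcal/mol that of a gap's; eight of ten gaps move by 0.5 kcal/mol or less; counted over the 85 pairs whose gap is called in the gas phase: the same order in the conductor-like model of acetonitrile in 62, the other order in none, too close to call in 23; the count takes in this pair too.

If a further pair of this class is in question, carry the gap over from the gas phase to the conductor-like model of acetonitrile unchanged and allow 0.5 kcal/mol, which covers eight cases of ten; against a gap's 0.3 kcal/mol, a barrier's own median move is 1.0 kcal/mol: twice as much or more; how true the continuum model is lies outside these numbers.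

The gap of this pair moves by 0.1 kcal/mol, which lies within the 0.5 kcal/mol that covers eight cases of ten; the 2-furyl member has the lower barrier in the gas phase and in the conductor-like model of acetonitrile alike: the order holds.

How often such an estimate holds was counted on some computed cases of the class; for further cases it may hold less often.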